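Which bonds are made and broken in `COC(=O)O[C:4]1=[C:3](C(=O)OC)[C@@H:6]2O[C@H:8]1[CH:5]=[CH:1]2>>COC(=O)O[C:4]#[C:3]C(=O)OC.o1[cH:6][cH:1][cH:5][cH:8]1`: C6-C3 and C8-C4, and which others?

As drawn, from left to right, this step is a retro-Diels-Alder loss of an alkyne from a 7-oxanorbornadiene to a furan.

What is the reactant? It is the bicycle `COC(=O)O[C:4]1=[C:3](C(=O)OC)[C@H:6]2[CH:1]=[CH:5][C@@H:8]1O2`. A six-membered carbon ring runs through C3, C4, C8, C5, C1 and C6, and one oxygen atom bridges C6 and C8. That bridge also closes two five-membered rings, each holding the oxygen atom. The carbon ring holds two double bonds, C4-C3 and C1-C5, on opposite sides of the bridge.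

What sits at the reacting atoms? C4 bears the oxygen atom of a methyl carbonate group. C3 bears a methyl ester group, joined through its carbonyl carbon. Neither atom carries a hydrogen. C1 and C5 each carry one hydrogen and no other group, and the bridgehead atoms C6 and C8 each carry one hydrogen as well.

Which bonds change? C6-C3 breaks and C8-C4 breaks, and these are the two bonds that tie the substituted pair of carbons to the bridgeheads. No bond forms between atoms that were apart in the reactant. The rest is a change of order: C4-C3 rises to a triple bond, C6-C1 and C5-C8 each rise to a double bond, and C1-C5 drops to a single bond. The bridging oxygen keeps its bonds to C6 and C8.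

What comes away? Two molecules do: the five-membered furan ring `c1ccoc1`, with the former bridge oxygen as its ring oxygen, and the alkyne `COC(=O)C#COC(=O)OC`, whose triple bond bears the carbonate oxygen at one end and the ester group at the other.

The geometries come from B3LYP-D3(BJ)/def2-SVP; the barriers, electronic energies in the gas phase, count from the reactant at its lowest located minimum. This step's barrier is 43.1 kcal/mol at B3LYP-D3(BJ)/def2-SVP and 40.8 kcal/mol at B3LYP-D3(BJ)/def2-TZVP: it moves by -2.3 kcal/mol. For that change the class's median is -1.6 kcal/mol over 153 steps computed alike; eight of ten lie between -2.4 kcal/mol and -1.2 kcal/mol; this step lies inside that span. In eight of ten or more of these steps the class's median, added to the barrier at B3LYP-D3(BJ)/def2-SVP, gave the barrier at B3LYP-D3(BJ)/def2-TZVP to within 0.8 kcal/mol: on a next step of the class computed alike allow for that much. For this step the sum is 41.5 kcal/mol and the barrier at B3LYP-D3(BJ)/def2-TZVP 40.8 kcal/mol: 0.7 kcal/mol apart, within the allowance. B3LYP-D3(BJ)/def2-TZVP puts this step's barrier too low: on the same geometries ωB97M-V/def2-TZVP gives 50.0 kcal/mol.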